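The step to be judged is drawn like this: `CC[N+:1](=[CH2:3])[O-:5].COC(=O)OC[C:9]#[CH:4]>>CC[N:1]1[CH2:3][CH:4]=[C:9](COC(=O)OC)[O:5]1`. The forecaster pictured at once a small and reactive three-atom system with only an ethyl group on N1. As drawn, from left to right, this step is a 1,3-dipolar cycloaddition of a nitrone to an alkyne. Partner A is `[CH2:3]=[N+:1]([O-:5])CC`, which bears N1, C3 and O5, and partner B is `[CH:4]#[C:9]COC(=O)OC`, which bears C4 and C9.

Read the drawing atom by atom. N1 carries the ethyl group, a double bond to C3 and a single bond to O5. N1 has a positive formal charge and O5 a negative one. C4 is the terminal carbon of the triple bond, and C9 bears the methylene group that leads on to the carbonate. Two bonds form, C3-C4 and O5-C9. C3-N1 drops to a single bond. The product is drawn with a five-membered ring and with a double bond between C4 and C9, and its formal charges are gone.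

A sceptic wants three things from anyone who looks at this drawing: a height for the barrier, a distance for each forming bond, and a place for the saddle point along the path. The drawing alone supplies none of them, so each guess needs its grounds.

The forecaster judged that the methylene carrying the carbonate would do little to the triple bond in either direction. It argued that an alkyne should be a stiffer partner than an alkene. The forecaster assumed that the barrier should be counted from a weakly bound complex of the two molecules, and it put a figure on that barrier. The forecaster mistook the nitrone carbon for the nucleophilic end, which in a nitrone is the oxygen, and reasoned that the carbon-carbon bond should run ahead of the carbon-oxygen bond. It expected C3-C4 to be clearly the shorter of the two forming bonds at the transition state. The forecaster reasoned that both forming bonds should still be long and distant from their product values, so the saddle point should lie early on the path.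

What has to be settled before any of this can be tested? There must be a real saddle point joining the two ends. The optimised structure has a single imaginary frequency of 408i cm-1, and along the path the bonds change in one stage. How is that motion shared out? Of the stretching of the two forming bonds in the imaginary mode, C3-C4 makes up 68%; of the stretching of the two forming bonds in the imaginary mode, O5-C9 makes up 32%.

Now the distances, one bond at a time. The calculation finds a C3-C4 distance of 2.15 Å at the transition state. The forecast of 2.22 Å for C3-C4 was 0.07 Å too long, which counts as a hit. For the second forming bond, the same structure has an O5-C9 distance of 2.15 Å. The forecast of 2.38 Å for O5-C9 was 0.23 Å too long. What do these distances have to become? The finished ring has a C3-C4 distance of 1.51 Å at the product end of the path and an O5-C9 distance of 1.36 Å.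

A distance is only one ruler, so what do the bonds themselves report? Bond orders are Wiberg bond orders in the IAO basis and charges are IAO charges, at B3LYP-D3(BJ)/def2-SVP. The saddle point shows a C3-C4 bond order of 0.37 at the transition state and an O5-C9 bond order of 0.29. C3-C4 stands at 36% of its change in bond order, and O5-C9 stands at 27% of its change in bond order. The two forming bonds have made 31% of their change in bond order on average. Where on the path does that leave the saddle point? The blind forecast that the transition state would be early holds: this is an early transition state.

The old bonds deserve the same question. In the three-atom unit and the alkyne, the calculation has a C3-N1 bond order of 1.39 at the transition state, a C4-C9 bond order of 2.49 and an N1-O5 bond order of 1.24. Does charge pass between the two molecules on the way up? Partner A has given up 0.05 e of charge at the transition state, and partner B has taken up 0.05 e of charge at the transition state.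

The energy remains to be asked about, and its terms need fixing: here the level is ωB97M-V/def2-TZVP//B3LYP-D3(BJ)/def2-SVP in the gas phase, energies are told in electronic energy and a barrier is measured from the complex of the two partners, save where something else is named. The step as a whole comes with a reaction energy of -46.2 kcal/mol in electronic energy between the minima at the two ends of the path at ωB97M-V/def2-TZVP//B3LYP-D3(BJ)/def2-SVP in the gas phase. The price of reaching the saddle point is a 16.1 kcal/mol barrier in electronic energy above the complex of the two partners at ωB97M-V/def2-TZVP//B3LYP-D3(BJ)/def2-SVP in the gas phase. The blind forecast of 16.0 kcal/mol for the barrier in electronic energy above the complex of the two partners at ωB97M-V/def2-TZVP//B3LYP-D3(BJ)/def2-SVP in the gas phase was 0.1 kcal/mol too low, which counts as a hit.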